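`C[C:4](=[CH2:7])[CH-:1][N+:6](c1c(F)c(F)c(F)c(F)c1F)=[CH2:9]`

The bond we have to make is C9-C7, and we put the reaction on the board as drawn: `C[C:4](=[CH2:7])[CH-:1][N+:6](c1c(F)c(F)c(F)c(F)c1F)=[CH2:9]>>C[C:4]1=[CH:1][N:6](c2c(F)c(F)c(F)c(F)c2F)[CH2:9][CH2:7]1`. The drawing shows a single new connection between atoms, and the other changes are changes of bond type: N6-C9 drops to a single bond, C4-C7 drops to a single bond, and C1-C4 rises to a double bond.

Let us read the left side atom by atom. C9 is a methylene end, doubly bonded to N6. N6 carries the formal positive charge and the pentafluorophenyl ring. C1 is bonded to N6, and it bears one hydrogen and the formal negative charge. On its other side C1 is bonded to C4, which holds a methyl group and a double bond to C7, the other methylene end. So the chain runs C9, N6, C1, C4, C7, and its two ends are the atoms that C9-C7 joins.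

Now the right side. The formal charges are gone. The product holds a five-membered ring. In that ring C1 and C4 are the two carbons joined by the double bond, N6 is a neutral nitrogen bonded to C1 and C9, and C7 and C9 are methylene groups joined to each other. The methyl group stays on C4, and the pentafluorophenyl ring stays on N6.

The step drawn here, read from left to right, is a 1,5-electrocyclisation of a C-vinyl azomethine ylide.

What we ask of the path is how high it goes, where its top lies and how the new bond comes along. We need two conventions on the board for that. What follows is electronic energy at B3LYP-D3(BJ)/def2-SVP in the gas phase wherever nothing else is named, with each barrier counted from the minimum at the reactant end of the path. Also, by bond order is meant the Wiberg bond order in the IAO basis.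

We look at the pair C9 and C7: 25% into the stretch of the path in which the bonds change, the electronic energy at B3LYP-D3(BJ)/def2-SVP in the gas phase stands at 6.8 kcal/mol above the minimum at the reactant end of the path; C9-C7 is 2.75 Å long (bond order 0.28).

Where does the transition state lie? The transition state comes at 41% of the stretch of the path in which the bonds change.

How high is it? The calculation gives a barrier of 8.2 kcal/mol in electronic energy above the minimum at the reactant end of the path at B3LYP-D3(BJ)/def2-SVP in the gas phase. Beside that barrier stands a barrier of 8.2 kcal/mol in electronic energy above the minimum at the reactant end of the path at ωB97M-V/def2-TZVP//B3LYP-D3(BJ)/def2-SVP in the gas phase.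

How far has the bond change come at that saddle point? Judged by how far the bond change has come at the transition state, 29% (under 40% early, over 60% late), the transition state is early; the per cent of the stretch says where it lies on the way, which is another measure. The path has a single stage.

At what point of the stretch does C9-C7 pass the middle of its change? C9-C7 reaches half of its change at 55% of the stretch of the path in which the bonds change.

We return to C9-C7 once more: 77% into the stretch of the path in which the bonds change, the electronic energy at B3LYP-D3(BJ)/def2-SVP in the gas phase stands at 8.6 kcal/mol below the minimum at the reactant end of the path; C9-C7 is 2.06 Å long (bond order 0.83). At 77% of that stretch the path is not yet at its end: the energy there lies 39.6 kcal/mol above the minimum at the product end of the path. The step as drawn comes with a reaction energy of -48.2 kcal/mol in electronic energy between the minima at the two ends of the path at B3LYP-D3(BJ)/def2-SVP in the gas phase.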